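`[H]/N=[C:8](/C)[O:7]/[C:6](O)=[NH+:2]\[CH2-:4]`

The bonds of this rearrangement change within a ring of five atoms: C4, N2, C6, O7 and C8. In the reactant `[H]/N=[C:8](/C)[O:7]/[C:6](O)=[NH+:2]\[CH2-:4]` four of the five links of that ring are already bonds. The methylene carbon C4 carries a formal negative charge and is attached to N2, which carries the formal positive charge. N2 is drawn with a double bond to C6, and C6 bears a hydroxyl group and the oxygen O7. O7 in turn holds C8, the carbon of an imine group that also bears a methyl group. The only link missing in the ring is the one between C4 and C8, the two ends of the chain.

The product `[H]/N=[C:8](/C)[CH2:4][NH:2][C:6](O)=[O:7]` shows what has to happen. C4-C8 forms, so that the imine carbon is now attached to the methylene group. C8-O7 breaks, and the oxygen stays with C6. In the drawn structures C6-O7 rises to a double bond and N2-C6 drops to a single bond, while the formal charges on C4 and N2 are gone. The imine carbon thus migrates from oxygen to carbon across the ring, and the whole reaction is `[H]/N=[C:8](/C)[O:7]/[C:6](O)=[NH+:2]\[CH2-:4]>>[H]/N=[C:8](/C)[CH2:4][NH:2][C:6](O)=[O:7]`.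

Three questions are open once the structures have been read. How high is the barrier for this migration? Where on the path does the transition state lie? And where do C4-C8 and C8-O7 stand at the two ends of the stretch in which the bonds change?

Two conventions are needed for the answers. For the energies, the level is B3LYP-D3(BJ)/def2-SVP in the gas phase and the energies are given in electronic energy, unless something else is named; a barrier is counted from the minimum at the reactant end of the path. For the bonds, the bond orders are of Wiberg's kind, in the IAO basis.

The walk begins at the reactant end of the stretch, where the things to look at are the gap between the two chain ends and the link of the imine carbon to oxygen. The calculation finds that 1% into the stretch of the path in which the bonds change, the electronic energy at B3LYP-D3(BJ)/def2-SVP in the gas phase stands at 9.2 kcal/mol above the minimum at the reactant end of the path; C4-C8 is 2.90 Å long (bond order 0.03), C8-O7 is 1.43 Å long (0.90).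

The next matter is the top of the profile. The calculation gives a barrier in electronic energy above the minimum at the reactant end of the path at B3LYP-D3(BJ)/def2-SVP in the gas phase that comes to 12.5 kcal/mol. Beside it, on the same geometries, stands a barrier in electronic energy above the minimum at the reactant end of the path at ωB97M-V/def2-TZVP//B3LYP-D3(BJ)/def2-SVP in the gas phase that comes to 10.3 kcal/mol. As for its location, the transition state comes at 22% of the stretch of the path in which the bonds change, and judged by how far the bond changes have come, the transition state is early. On the form of the profile, the path has a single stage.

How far along are the two bonds when each has gone through the middle of its own change? According to the calculation, C4-C8 reaches half of its change at 48% of the stretch of the path in which the bonds change, and C8-O7 reaches half of its change at 47% of that stretch.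

What remains is the product end of the stretch, where the same two distances and the energy are to be read again. There the calculation finds that 100% into the stretch of the path in which the bonds change, the electronic energy at B3LYP-D3(BJ)/def2-SVP in the gas phase stands at -52.0 kcal/mol above the minimum at the reactant end of the path; C4-C8 is 1.62 Å long (bond order 0.93), C8-O7 is 2.20 Å long (0.06).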